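`CCC(=O)[C:6]1=[C:2](c2ccccc2)[CH2:1][C:8](=[O:9])[CH2:4]1>>CCC(=O)[C:6]([C:2](c1ccccc1)=[CH2:1])=[CH2:4].[C-:8]#[O+:9]`

`c1ccc([C:2]2=[C:6](c3ncco3)[CH2:4][C:8](=[O:9])[CH2:1]2)cc1>>[O+:9]#[C-:8].c1ccc([C:2](=[CH2:1])[C:6](c2ncco2)=[CH2:4])cc1`

The two reactions shown share their class: either one, taken from left to right as drawn, is a cheletropic loss of carbon monoxide from a cyclic ketone to a diene.

Same in both reactions: the left-hand side is one molecule, a five-membered ring ketone whose ring runs C1, C2, C6, C4, C8. C8 is the carbonyl carbon and carries O9, C1 and C4 are the methylene carbons on either side of it, C2-C6 is the ring double bond, and a phenyl group stands on C2. The right-hand side is two molecules: carbon monoxide, made up of C8 and O9, and an open-chain diene with C1 and C4 as its methylene ends.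

Bonds, told once for both: C1-C8 and C4-C8 break, and the ring is gone with them. No two atoms are newly joined. C1-C2 rises to a double bond, C6-C4 rises to a double bond, and C2-C6 drops to a single bond. C8-O9 is a double bond on the left-hand side and a triple bond on the right-hand side.

The one changed group is the one on C6. The propanoyl member has a propanoyl group there, attached through its carbonyl carbon; the oxazol-2-yl member has an oxazol-2-yl ring, attached through the ring carbon between its oxygen and nitrogen. On both sides of each reaction the group stands directly on C6, an atom whose bonds change: a ring alkene carbon on the left-hand side, an inner diene carbon on the right-hand side. On the left-hand side C6 is next to C4, which holds one of the two bonds that break.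

Either member's reaction energy is a difference between the separate, relaxed molecules of the two sides: right-hand side less left-hand side; the four numbers rest on the structures optimised in the gas phase; two reaction energies within 1.0 kcal/mol of each other are too close to call; otherwise the more negative one is named as the lower; neither the kind of energy nor the level changes: each number is an electronic reaction energy at B3LYP-D3(BJ)/def2-SVP.

In the gas phase the propanoyl member shows a reaction energy of 32.1 kcal/mol, the oxazol-2-yl member one of 33.6 kcal/mol; the two differ by 1.5 kcal/mol, with the propanoyl member the lower.

The reaction energies in a conductor-like polarizable continuum model of acetonitrile are 35.0 kcal/mol (the propanoyl member) and 36.1 kcal/mol (the oxazol-2-yl member): the propanoyl member is lower in reaction energy by 1.1 kcal/mol.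

On paper, the oxazol-2-yl member's reaction forwards and the propanoyl member's backwards add up to an exchange, whose energy is the oxazol-2-yl member's reaction energy less the propanoyl member's.

Putting the conductor-like model of acetonitrile in place of the gas phase shifts the propanoyl member's reaction energy by +2.9 kcal/mol and the oxazol-2-yl member's by +2.5 kcal/mol: the difference goes from +1.5 kcal/mol to +1.1 kcal/mol, a change of 0.4 kcal/mol.

In this class, where 320 pairs of 264 reactions are counted, by size, reaction energies shift by 2.3 kcal/mol in the median and differences change by 0.4 kcal/mol; eight in ten differences change by no more than 0.9 kcal/mol; of 192 pairs with a lower member in the gas phase, that member is still the lower in the conductor-like model of acetonitrile in 175, the other one in none, and the call is too close in 17; that count includes this pair.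

If the pair is a new one of this class, carry the difference in the gas phase over unchanged; eight times out of ten the difference in the conductor-like model of acetonitrile lies within 0.9 kcal/mol of that; the lower member stays the lower in 175 of 192 pairs that can be ranked; the 0.4 kcal/mol of a difference compares with 2.3 kcal/mol for a reaction energy on its own: at least double; whether the continuum model is right in itself, these counts do not say.

This pair's own difference changes by 0.4 kcal/mol between the two settings, within the rule's 0.9 kcal/mol; the ranking is the same both times: the propanoyl member lies lower in the gas phase and in the conductor-like model of acetonitrile.

How often such an estimate holds was counted on some computed cases of the class; for further cases it may hold less often.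

On the same geometries the more reliable ωB97M-V/def2-TZVP gives gas-phase reaction energies of +26.1 kcal/mol for the propanoyl member and +26.7 kcal/mol for the oxazol-2-yl member.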